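What do the drawn structures show? The reactant `Clc1ccccc1[C:4](/[CH:5]=[CH:2]\[CH:8]=[CH2:3])=[CH2:9]` carries a chain of six carbon atoms: C9, C4, C5, C2, C8 and C3. Both ends, C9 and C3, are plain methylene groups. C4 is the only substituted atom of the chain, and it bears a phenyl ring with a chlorine atom next to the point of attachment. C5, C2 and C8 each bear one hydrogen atom.

Which bonds have to change to reach `Clc1ccccc1[C:4]1=[CH:5][CH:2]=[CH:8][CH2:3][CH2:9]1`? C3-C9 forms, and that closes a six-membered ring. C4-C9 drops to a single bond, as do C3-C8 and C2-C5. C5-C4 rises to a double bond, and C8-C2 does likewise. No bond breaks.

What would one expect from the structures alone? The forecaster reasoned that one new bond and no broken one should mean a closure in a single continuous motion, with no hidden intermediate expected along the way. It reasoned that the unsubstituted methylene ends should meet without penalty. The forecaster thought the aryl group would stay conjugated on both sides of the step, so that its effect on the barrier should be slight. The forecaster concluded that the barrier should lie close to that of an unsubstituted closure of this kind. It expected a transition state with the new bond still long and the double bonds partway shifted, which should put it midway between the two ends.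

Two conventions come ahead of the numbers. On energies: unless something else is named, an energy here is an electronic energy at B3LYP-D3(BJ)/def2-SVP in the gas phase, and a barrier is counted from the minimum at the reactant end of the path. On bonding, by bond order is meant the Wiberg bond order in the IAO basis, by charge the IAO charge.

Where do the two methylene ends stand near the start of the stretch? In the calculation, 4% into the stretch of the path in which the bonds change, the electronic energy at B3LYP-D3(BJ)/def2-SVP in the gas phase stands at 7.1 kcal/mol above the minimum at the reactant end of the path; C3-C9 is 2.83 Å long (bond order 0.06).

How high is the top? The path's own summit amounts to an 18.0 kcal/mol barrier in electronic energy above the minimum at the reactant end of the path at B3LYP-D3(BJ)/def2-SVP in the gas phase. A single-point energy on the same geometries yields a 22.3 kcal/mol barrier in electronic energy above the minimum at the reactant end of the path at ωB97M-V/def2-TZVP//B3LYP-D3(BJ)/def2-SVP in the gas phase. As to the height, the blind forecast of 28.0 kcal/mol for the barrier in electronic energy above the minimum at the reactant end of the path at B3LYP-D3(BJ)/def2-SVP in the gas phase was 10.0 kcal/mol too high.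

Where on the stretch is that summit? The computed path shows that the transition state lies at 50% of the stretch of the path in which the bonds change. The blind forecast that the transition state would be central holds: judged by how far the bond changes have come, the transition state is central.

What does the new bond look like on the product side of the summit? The distance between C3 and C9 is again the thing to watch: 76% into the stretch of the path in which the bonds change, the electronic energy at B3LYP-D3(BJ)/def2-SVP in the gas phase stands at 7.6 kcal/mol above the minimum at the reactant end of the path; C3-C9 is 1.95 Å long (bond order 0.81).

Does anything interrupt the course of the path? On its shape: the blind forecast that the path would run in one stage holds: the path runs in one stage.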